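`Br[C:3]([CH:6]=[CH2:5])=[CH2:7].C1CC1[CH:1]=[O:4]>>Br[C:3]1=[CH:6][CH2:5][O:4][C@@H:1](C2CC2)[CH2:7]1`

`Br[C:3]([CH:6]=[CH2:5])=[CH2:7].COC(=O)[CH:1]=[O:4]>>COC(=O)[C@@H:1]1[CH2:7][C:3](Br)=[CH:6][CH2:5][O:4]1`

Taken from left to right as drawn, each of the two reactions is a hetero-Diels-Alder reaction of a diene with a heterodienophile.

Both members begin with the same building block: the diene, a chain of four carbons running C7, C3, C6, C5, with double bonds at C7-C3 and C6-C5 and a bromine on C3. The partner on the left-hand side is an aldehyde in both cases, with C1 as its carbonyl carbon and O4 as its oxygen. In the cyclopropyl member, that aldehyde carries a cyclopropyl ring on C1; in the methoxycarbonyl member, it carries a methoxycarbonyl group on C1.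

The right-hand side of each member is a single molecule, a six-membered ring made up of C1, C7, C3, C6, C5 and O4. Two bonds appear there that the left-hand side lacks: C7-C1 forms and C5-O4 forms. Three double bonds of the left-hand side are gone: C1-O4, C7-C3 and C6-C5 each drops to a single bond. C3-C6 rises to a double bond.

The cyclopropyl ring and the methoxycarbonyl group are the one change between the members. On both sides of each reaction, that group is bound directly to C1, an atom whose bonds change: on the right-hand side, C1 is the ring atom between C7 and O4.

For both members the reaction energy is taken between the separate, relaxed molecules of the two sides, right-hand side less left-hand side; reaction energies are ranked with their signs, the more negative being the lower, and not ranked at 1.0 kcal/mol or less apart; neither the kind of energy nor the medium changes: each number is an electronic reaction energy in the gas phase; the four numbers rest on the structures optimised at B3LYP-D3(BJ)/def2-SVP.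

At B3LYP/def2-SVP the reaction energy of the cyclopropyl member is -19.7 kcal/mol and that of the methoxycarbonyl member -27.4 kcal/mol: a difference of 7.7 kcal/mol, and the methoxycarbonyl member lies lower.

The cyclopropyl member's reaction energy at B3LYP-D3(BJ)/def2-SVP amounts to -25.5 kcal/mol, the methoxycarbonyl member's to -34.0 kcal/mol, so that the methoxycarbonyl member lies 8.5 kcal/mol lower.

Run the methoxycarbonyl member's reaction forwards and the cyclopropyl member's backwards, on paper: the energy of that exchange is the methoxycarbonyl member's reaction energy less the cyclopropyl member's.

The cyclopropyl member's reaction energy shifts by -5.8 kcal/mol between B3LYP/def2-SVP and B3LYP-D3(BJ)/def2-SVP; the methoxycarbonyl member's shifts by -6.6 kcal/mol: the difference goes from -7.7 kcal/mol to -8.5 kcal/mol, a change of 0.8 kcal/mol.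

For 1,499 counted pairs from 1,358 reactions of the class, this change of level shifts a reaction energy by 6.8 kcal/mol and the difference within a pair by 0.4 kcal/mol, median sizes; in eight pairs out of ten the difference changes by at most 1.3 kcal/mol; a lower member can be named at B3LYP/def2-SVP in 1,148 pairs: at B3LYP-D3(BJ)/def2-SVP the same member is lower in 1,013, the other in 6, and the call is too close in 129; this pair is one of the pairs counted for the class.

In the case of one more pair from this class, take the difference as it stands at B3LYP/def2-SVP and use that value at B3LYP-D3(BJ)/def2-SVP: eight pairs out of ten stay within 1.3 kcal/mol; the lower member stays the lower in 1,013 of 1,148 pairs that can be ranked; one reaction energy alone shifts by 6.8 kcal/mol in the median, at least double the 0.4 kcal/mol of a difference; the accuracy of either level is not what these counts test.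

Carried over unchanged, this pair's difference would be off by 0.8 kcal/mol, within the 1.3 kcal/mol allowed; at B3LYP/def2-SVP as at B3LYP-D3(BJ)/def2-SVP, the lower reaction energy belongs to the methoxycarbonyl member.

How often such an estimate holds was counted on some computed cases of the class; for further cases it may hold less often.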